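Let us begin at the reactant end of the path, where every bond still stands as drawn. Here is the step in one line: `C1CC1[N+:9](=[CH2:2])[O-:1].C[C:3](C(F)(F)F)=[CH2:8]>>C[C@:3]1(C(F)(F)F)[O:1][N:9](C2CC2)[CH2:2][CH2:8]1`. As drawn, from left to right, this step is a 1,3-dipolar cycloaddition of a nitrone to an alkene.

Take the left-hand molecule, `[CH2:2]=[N+:9]([O-:1])C1CC1`. C2, N9 and O1 make a chain of three atoms with N9 in the middle. N9 carries a formal positive charge and a cyclopropyl group, O1 carries a formal negative charge, and C2 is a methylene end, double-bonded to N9. Now the right-hand molecule, `[CH2:8]=[C:3](C)C(F)(F)F`. C3 carries a methyl group and a trifluoromethyl group and no hydrogen, while C8 is a methylene end, double-bonded to C3.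

Now lay the two sides of the reaction next to each other, and you can read off what must change. C2 joins C8 and O1 joins C3, so two new bonds form. Walk round the product and you meet O1, N9, C2, C8, C3 and then O1 again: a ring of five atoms. C2-N9 drops to a single bond, and so does C8-C3. N9 now has three single bonds, to O1, to C2 and to the cyclopropyl group, and the formal charges are gone. The transition state on this path is endo, with the methyl group as reference.

Two conventions for all that comes. The setting, unless another is named: electronic energy, B3LYP-D3(BJ)/def2-SVP, the gas phase, with a barrier measured from the complex of the two partners. The charges are IAO charges and the bond orders are of Wiberg's kind, in the IAO basis.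

Look at C2 and C8, and at O1 and C3: how far apart do they stand? 26% of the way along the stretch of the path in which the bonds change, the electronic energy at B3LYP-D3(BJ)/def2-SVP in the gas phase lies 8.1 kcal/mol above the complex of the two partners; C2-C8 measures 2.45 Å (bond order 0.16), O1-C3 measures 2.33 Å (0.14).

Where does the transition state lie? 46% of the stretch of the path in which the bonds change lies before the transition state. And how high is it? The calculation gives a barrier of 11.3 kcal/mol at B3LYP-D3(BJ)/def2-SVP in the gas phase, in electronic energy, above the complex of the two partners. Beside it stands a barrier of 14.8 kcal/mol at ωB97M-V/def2-TZVP//B3LYP-D3(BJ)/def2-SVP in the gas phase, in electronic energy, above the complex of the two partners.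

How far have the bond changes come there? Judged by how far the bond changes have come at the transition state, 36% on average (under 40% early, over 60% late), the transition state is early; the per cent of the stretch says where it lies on the way, which is another measure. Along the path the bonds change in one stage.

And what do C2-C8 and O1-C3 measure at the next point? 50% of the way along the stretch of the path in which the bonds change, the electronic energy at B3LYP-D3(BJ)/def2-SVP in the gas phase lies 11.2 kcal/mol above the complex of the two partners; C2-C8 measures 2.10 Å (bond order 0.47), O1-C3 measures 2.12 Å (0.34). The point at 50% of that stretch is not the path's end: its energy stands 37.6 kcal/mol above the minimum at the product end of the path. For the whole step you get a reaction energy of -26.4 kcal/mol at B3LYP-D3(BJ)/def2-SVP in the gas phase, in electronic energy, between the minima at the two ends of the path.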